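What is the barrier of the step `CC(=O)O[C:3]([CH:6]=[CH2:9])=[CH2:4].N#C[C:2](C#N)=[CH2:8]>>CC(=O)O[C:3]1=[CH:6][CH2:9][CH2:8][C:2](C#N)(C#N)[CH2:4]1`, and how does its value depend on what is counted?

In `CC(=O)O[C:3]([CH:6]=[CH2:9])=[CH2:4]`, C3 carries the ester oxygen and is bonded to the methylene end C4 and to C6, whose own methylene end is C9. In `N#C[C:2](C#N)=[CH2:8]`, C2 carries the two cyano groups and C8 is a plain methylene end. The bonds C9-C8 and C4-C2 form, C9-C6, C3-C4 and C8-C2 each drop to a single bond, and C6-C3 rises to a double bond, so a six-membered ring closes.

The step drawn here, read from left to right, is a Diels-Alder reaction.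

One would expect the ester oxygen to feed the diene and the two cyano groups to drain the dienophile, and that pairing should ease the step. The forecaster judged the ester oxygen a weaker donor than an alkoxy or amino group, and it thought the diene would pay a price to reach its s-cis arrangement. The forecaster reasoned that two pi bonds were traded for two sigma bonds, which should make the reaction release energy. The forecaster expected the quaternary carbon C2 with its two cyano groups to trim that gain somewhat.

Now the height of the saddle point. Unless something else is named, an energy here is an electronic energy at ωB97M-V/def2-TZVP on geometries from B3LYP-D3(BJ)/def2-SVP in the gas phase and a barrier is counted from the separated molecules. The saddle point carries a barrier of 12.0 kcal/mol at ωB97M-V/def2-TZVP//B3LYP-D3(BJ)/def2-SVP in the gas phase, in electronic energy, above the separated molecules. The blind forecast of 13.0 kcal/mol for the barrier in electronic energy above the separated molecules at ωB97M-V/def2-TZVP//B3LYP-D3(BJ)/def2-SVP in the gas phase turned out 1.0 kcal/mol too high, which counts as a hit.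

That figure is the bare electronic one, and other kinds of energy follow from it. Next comes a barrier of 13.6 kcal/mol at ωB97M-V/def2-TZVP//B3LYP-D3(BJ)/def2-SVP in the gas phase, in electronic energy with zero-point energy, above the separated molecules. After it stands a barrier of 12.8 kcal/mol at ωB97M-V/def2-TZVP//B3LYP-D3(BJ)/def2-SVP in the gas phase, in enthalpy, above the separated molecules.

The quantity of activation that enters a rate expression is the difference between the saddle point and the starting molecules at a given temperature and standard state. For that quantity the saddle point carries a barrier of 27.6 kcal/mol at ωB97M-V/def2-TZVP//B3LYP-D3(BJ)/def2-SVP in the gas phase, in free energy (harmonic, 1 atm), above the separated molecules. A second treatment of the low modes leads to a barrier of 27.7 kcal/mol at ωB97M-V/def2-TZVP//B3LYP-D3(BJ)/def2-SVP in the gas phase, in free energy (low modes after Grimme, 1 atm), above the separated molecules. The choice of standard state remains, and the harmonic treatment then comes to a barrier of 25.7 kcal/mol at ωB97M-V/def2-TZVP//B3LYP-D3(BJ)/def2-SVP in the gas phase, in free energy (harmonic, 1 M), above the separated molecules. The treatment after Grimme arrives at a barrier of 25.8 kcal/mol at ωB97M-V/def2-TZVP//B3LYP-D3(BJ)/def2-SVP in the gas phase, in free energy (low modes after Grimme, 1 M), above the separated molecules.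

The kind of energy is one choice, and the method is another. Level after level on the same structures (the saddle point and the minima on both sides, from B3LYP-D3(BJ)/def2-SVP), the barrier in electronic energy above the separated molecules in the gas phase reads 5.4 kcal/mol at B3LYP-D3(BJ)/def2-SVP, 7.7 kcal/mol at M06-2X/6-31G(d), 5.7 kcal/mol at PBE0-D3(BJ)/def2-TZVP, 9.4 kcal/mol at ωB97X-D/def2-SVP and 12.0 kcal/mol at ωB97M-V/def2-TZVP. Taking the levels in turn, set against B3LYP-D3(BJ)/def2-SVP, M06-2X/6-31G(d)//B3LYP-D3(BJ)/def2-SVP raises the barrier, counted from the separated molecules, by 2.3 kcal/mol; both barriers are in electronic energy in the gas phase. Next, set against B3LYP-D3(BJ)/def2-SVP, PBE0-D3(BJ)/def2-TZVP//B3LYP-D3(BJ)/def2-SVP moves the barrier, counted from the separated molecules, by 0.3 kcal/mol: the two values count as about the same; both barriers are in electronic energy in the gas phase. Finally, set against B3LYP-D3(BJ)/def2-SVP, ωB97X-D/def2-SVP//B3LYP-D3(BJ)/def2-SVP raises the barrier, counted from the separated molecules, by 4.0 kcal/mol; both barriers are in electronic energy in the gas phase.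

It remains to ask where the step leads. The path ends with a -34.3 kcal/mol reaction energy at ωB97M-V/def2-TZVP//B3LYP-D3(BJ)/def2-SVP in the gas phase, in electronic energy, between the minima at the two ends of the path. The geometry's own level yields a -30.3 kcal/mol reaction energy at B3LYP-D3(BJ)/def2-SVP in the gas phase, in electronic energy, between the minima at the two ends of the path. The calculation also finds a -49.5 kcal/mol reaction energy at ωB97M-V/def2-TZVP//B3LYP-D3(BJ)/def2-SVP in the gas phase, in electronic energy, between the separate, relaxed molecules of the two sides. The blind forecast of -38.0 kcal/mol for the reaction energy in electronic energy between the separate, relaxed molecules of the two sides at ωB97M-V/def2-TZVP//B3LYP-D3(BJ)/def2-SVP in the gas phase turned out 11.5 kcal/mol too high.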